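The forecaster could see the drawn structures, the four bonds that change, the method and the medium; it could see no number of the calculation. The reactant is `C[C@H:7]([C:4]#N)[C@H:3](O)[CH:5]=O`. In it C7 bears a methyl group and the cyano group, whose carbon is C4. C7 is bonded to C3, which bears the hydroxyl group, and C3 is bonded to the aldehyde carbon C5. The products are `C/[CH:7]=[CH:3]/O` and `N#[C:4][CH:5]=O`. Between these pictures C3-C5 breaks and C7-C4 breaks. C5-C4 forms. C3-C7 rises to a double bond. The reacting atoms C3, C5, C4 and C7 make a ring of four at the transition state.

From the structures alone the forecaster reasoned toward the barrier as follows. It reasoned that four carbon atoms would have to be kept in a tight cyclic arrangement with a linear cyano fragment bridging two of them. It reasoned further that no polar catalyst and no proton relay would help, so the barrier should be large. The forecaster thought that the aldehyde group at C5 and the developing enol at C3 would lend some charge separation, and it argued that this should keep the barrier below that of a pure hydrocarbon analogue. On the geometry, the forecaster assumed that the cyano bridge to C5 would be made to the extent that the bond from C3 to C5 is given up. It therefore expected a balanced saddle point, with both partial bonds stretched and of like strength, and it judged that the breaking one would be the more stretched of the two. The forecaster concluded that the transition state should be called central.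

The geometry comes first. At the saddle point the calculation gives 1.78 Å for C5-C4 and 1.69 Å for C3-C5 and 2.13 Å for C7-C4 at the transition state. On the breaking bond and the forming one: C3-C5 at the transition state, 1.69 Å, is shorter than C5-C4, 1.78 Å. On the two breaking bonds: C7-C4 at the transition state, 2.13 Å, is longer than C3-C5, 1.69 Å.

How far each bond has changed is a matter of bond orders, and here by bond order is meant the Wiberg bond order in the IAO basis, by charge the IAO charge, at B3LYP-D3(BJ)/def2-SVP on the data set's geometries. The calculation gives C5-C4 with a bond order of 0.61 at the transition state and C3-C5 with a bond order of 0.70. For the other two bonds of the ring it gives C7-C4 with a bond order of 0.27 and C3-C7 with a bond order of 1.14. As shares of the whole change, C5-C4 has made 59% of its change in bond order, and C3-C5 has made 27% of its change in bond order. For the bond between C7 and the cyano carbon, C7-C4 has made 73% of its change in bond order. On the pair that meets at C5: at the transition state, C5-C4 is further along than C3-C5. That lead goes against the forecaster's guess that the one would be made to the extent that the other is given up. On the two breaking bonds: at the transition state, C3-C5 is less advanced than C7-C4. Over all three, the three forming and breaking bonds have made 53% of their change in bond order on average at the transition state, and the calculation gives a synchronicity of 0.75 at the transition state. The charges on the ring atoms come out as 0.20 e on C5 at the transition state and -0.05 e on C4.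

What remains is the energy. A word on convention: barriers are counted from the reactant as the data set optimised it on its own; unless something else is named they are given in electronic energy, in the gas phase, at B3LYP-D3/TZVP. The RGD1 data set gives the energies, at B3LYP-D3/TZVP; ours, on the set's geometries, are the bond orders and charges, at B3LYP-D3(BJ)/def2-SVP; the set assigned the saddle point to this reaction with a trained classifier, and it reports no path followed from it at a DFT level. For the fragmentation the calculation gives a barrier of 75.0 kcal/mol in electronic energy at B3LYP-D3/TZVP in the gas phase (above the reactant as the data set optimised it on its own). Between the two sides it gives a reaction energy of 32.2 kcal/mol in electronic energy at B3LYP-D3/TZVP in the gas phase (between the molecules of the two sides, each as the data set optimised it on its own). For the back reaction it gives a reverse barrier in electronic energy at B3LYP-D3/TZVP in the gas phase (above the separate products, each as the data set optimised it on its own) that comes to 42.8 kcal/mol.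

The verdicts can now be taken item by item. On the height of the saddle point: the blind forecast of 58.0 kcal/mol for the barrier in electronic energy at B3LYP-D3/TZVP in the gas phase (above the reactant as the data set optimised it on its own) was 17.0 kcal/mol too low. On the forming bond: the blind forecast of 2.00 Å for C5-C4 at the transition state was 0.22 Å too long. On the bond between C3 and the aldehyde carbon: the forecast of 2.15 Å for C3-C5 was 0.46 Å too long. On the character of the saddle point: the blind forecast that the transition state would be central holds: the saddle point is central.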